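Across this step every bond stays in place and every group keeps its seat, and one drawing serves both ends: `c1c(Cl)cc[c:8](-[n:9]2[c:7](-[c:1]3[c:6]([Cl:3])cc(Cl)c[cH:4]3)[n:5]c(-c3nnc(s3)C(C)(C)C)c2CCC)c1`. Both energies and geometries were produced by OrbMol v2, which is a neural network potential. The centre is an imidazole, with a propyl chain and a thiadiazole carrying a tert-butyl group on its two back carbons, and those sit away from the part that moves. The moving part is C1-C7, which ties the dichlorophenyl ring to that imidazole. The motion is a rotation around the bond that joins two aromatic rings, by way of the flat form. Around C1-C7, C4 bears a hydrogen, C6 bears a chlorine, N5 is bare and N9 bears an aryl ring. That aryl ring is a para-chlorophenyl group tied on through C8, and the turning ring holds a second chlorine opposite C1.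

Here is what I want from the numbers. How far from a shared plane do the two rings stand at each stage? Which atoms face which as the ring comes through? How snug does the chlorine get against the bare nitrogen? How tall is the climb, and does either end come out lower?

Take the shape first. The angle between the two ring planes is about 65° in the starting form, 1° at the top of the barrier and about 80° in the final form. At the top of the barrier C6 faces N5 and C4 faces N9. A second flat form, C6 beside N9, was left out. At the top of the barrier the torsion angle C6-C1-C7-N9 comes to -178°. Two contacts carry the passage. Where C6 passes N5, the nearest approach is Cl3···N5 at 2.87 Å. At the top of the barrier, where C4 meets N9, H4···C8 is down to 2.24 Å. The hinge and the angle at C7 complete the picture. C1-C7 is 1.47 Å in the starting form, 1.48 Å at the top of the barrier and 1.48 Å in the final form. The angle C1-C7-N5 reads 124° at the top of the barrier, against 125° in the starting form and 127° in the final form.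

Now the energies. Values are gas-phase electronic energy, counted from the starting form. The turn takes a climb of 7.9 kcal/mol to the saddle point. The barrier rests on one initial conformer. The end minus the start is 0.6 kcal/mol, too little to call one the lower. The potential aims to copy ωB97M-V/def2-TZVPD.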